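`Brc1ccc[c:1]([N:4]=[N+:7]=[N-:3])[n:9]1>>Brc1ccc[c:1]2[n:4][n:7][n:3][n:9]12`

`c1cc(-c2ccoc2)[n:9][c:1]([N:4]=[N+:7]=[N-:3])c1>>c1cc(-c2ccoc2)[n:9]2[n:3][n:7][n:4][c:1]2c1`

As drawn, from left to right, either reaction is an azide-tetrazole ring closure.

The single change between the two structures is one substituent on the pyridine ring: the bromo member carries a bromine atom there, and the 3-furyl member carries a furan ring, bonded through a ring carbon one atom removed from the furan oxygen. The remainder of each reactant is the same: a pyridine with the ring nitrogen N9 and, on the adjacent ring carbon C1, an azide group. That group is a chain of three nitrogens: N4 is bonded to C1, N7 stands in the middle with a formal positive charge, and N3 is the end atom with a formal negative charge. In both reactions the new bond N9-N3 forms between the ring nitrogen and the end of the chain, and no bond breaks as drawn. C1-N4 gains double-bond character. The changed group sits on the other ring carbon adjacent to N9, next to an atom that gains a bond. Each product is a fused bicycle: a five-membered tetrazole ring of C1, N4, N7, N3 and N9 shares C1 and N9 with the six-membered ring, which still bears the bromine atom or the furan ring.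

One set of geometries, from B3LYP-D3(BJ)/def2-SVP, serves both levels; the zero of both barriers is the reactant at its lowest located minimum; the barriers are given in electronic energy, in the gas phase; two barriers that lie 1.0 kcal/mol or less apart count as too close to call.

At M06-2X/def2-TZVP the barrier is 25.2 kcal/mol for the bromo member and 22.8 kcal/mol for the 3-furyl member: the two lie 2.4 kcal/mol apart, and the 3-furyl member has the lower barrier.

At ωB97M-V/def2-TZVP one finds a barrier of 21.7 kcal/mol for the bromo member and of 19.5 kcal/mol for the 3-furyl member; between the two lies a gap of 2.2 kcal/mol, the 3-furyl member being the lower.

The bromo member's barrier moves by -3.5 kcal/mol from M06-2X/def2-TZVP to ωB97M-V/def2-TZVP, the 3-furyl member's by -3.3 kcal/mol; the 3-furyl member's barrier less the bromo member's makes a gap of -2.4 kcal/mol before the change and of -2.2 kcal/mol after, a move of 0.2 kcal/mol.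

Among 424 counted pairs that 368 reactions of the class form, a barrier's move has a median size of 3.5 kcal/mol, a gap's move one of 0.1 kcal/mol, and eight of ten gaps move by no more than 0.1 kcal/mol; where the gap is called at M06-2X/def2-TZVP, in 58 pairs, the order holds at ωB97M-V/def2-TZVP in 51, turns in none and is too close to call in 7; the count takes in this pair too.

With a further pair of the class in view, the estimate of the gap at ωB97M-V/def2-TZVP is the gap at M06-2X/def2-TZVP, to within 0.1 kcal/mol in eight cases of ten; a barrier by itself moves by 3.5 kcal/mol in the median, at least twice as far as a gap (0.1 kcal/mol); what is counted is what the change of level does to a pair's gap, not the error of either level.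

With 0.2 kcal/mol, the move of this pair's gap lies beyond the allowance of 0.1 kcal/mol; the order of the two holds, with the 3-furyl member the lower at M06-2X/def2-TZVP as at ωB97M-V/def2-TZVP.

How often such an estimate holds was counted on some computed cases of the class; for further cases it may hold less often.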